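A: In `COC[C:1]#[N+:2][C-:3](C)[CH:4]=[CH2:6]>>COC[C:1]1=[N:2][C:3](C)=[CH:4][CH2:6]1` one bond has to be made, C1-C6, and none has to break outright.

A: As drawn, from left to right, this step is a 1,5-electrocyclisation of a C-vinyl nitrile ylide.

A: The drawing asks for more than the new bond: C1-N2 drops from a triple to a double bond, C3-C4 rises to a double bond, and C4-C6 drops to a single bond.

B: What else stands on or beside the reacting atoms?

A: C1 carries the methoxymethyl group, C3 a methyl group, and C4 one hydrogen, while C6 is a methylene end. In the reactant N2 bears a formal positive charge and C3 a formal negative one. The product drawing has neither charge, and it holds a five-membered ring.

B: How far apart are the closing ends at the saddle point, and how far does that distance have to go?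

A: The optimised structure has C1-C6 at 2.42 Å at the transition state, and the ring has C1-C6 at 1.51 Å at the product end of the path.

B: How far has the new bond come there? And what of the C3-N2 bond, drawn single on both sides?

A: For these questions, by bond order is meant the Wiberg bond order in the IAO basis, by charge the IAO charge, at B3LYP-D3(BJ)/def2-SVP. The saddle point shows a C1-C6 bond order of 0.31 at the transition state, and C1-C6 stands at 24% of its change in bond order. Along the chain it carries a C3-C4 bond order of 1.30, a C4-C6 bond order of 1.60 and a C3-N2 bond order of 1.38.

B: Does charge shift at either closing end on the way there?

A: The calculation takes us from C1 with a charge of -0.08 e at the reactant end of the path to C1 with a charge of 0.01 e at the transition state. The methylene end goes from C6 with a charge of -0.30 e at the reactant end of the path to C6 with a charge of -0.32 e at the transition state.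

B: Where between reactant and product does the saddle point lie, and does anything interrupt the path?

A: The transition state is early, and the path runs in one stage.

B: How high is the climb, and where does the step end?

A: For the energies, what follows is electronic energy at ωB97M-V/def2-TZVP on geometries from B3LYP-D3(BJ)/def2-SVP in the gas phase, with each barrier counted from the reactant at its lowest located minimum, wherever nothing else is named. The climb comes out as a barrier of 10.1 kcal/mol at ωB97M-V/def2-TZVP//B3LYP-D3(BJ)/def2-SVP in the gas phase, in electronic energy, above the reactant at its lowest located minimum. The ring closure ends with a -50.7 kcal/mol reaction energy at ωB97M-V/def2-TZVP//B3LYP-D3(BJ)/def2-SVP in the gas phase, in electronic energy, between the reactant and the product, each at its lowest located minimum.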